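Look at the groups on the reacting atoms, and begin with the reaction as drawn: `O=Cc1ccc([C:6]#[N+:8][S-:3])cc1.Cl[C:7]#[CH:2]>>O=Cc1ccc(-[c:6]2[n:8][s:3][cH:2][c:7]2Cl)cc1`. C6 carries a benzene ring, and at the opposite corner of that ring stands an aldehyde group. C6 is joined by a triple bond to N8, which bears the formal positive charge. N8 is joined in turn to S3, which bears the formal negative charge and has no other neighbour. Now the other partner. C7 carries the chlorine, C2 carries the hydrogen, and a triple bond joins the two atoms.

You can see from the right-hand side what has to be made: C6-C7 forms, and S3-C2 forms. Two bonds form, and you can count them in the drawing. The product holds a five-membered ring with sulfur and nitrogen side by side. Walk round that ring by its labels and you pass C6, N8, S3, C2 and C7, so the chlorine stands on C7, next to C6, and the hydrogen stands on C2, next to S3. The benzene ring with its aldehyde group stays on C6, and the drawing shows no change in that group.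

The step drawn here, read from left to right, is a 1,3-dipolar cycloaddition of a nitrile sulfide to an alkyne.

Two conventions come next, and you need them for everything along the path. Unless something else is named, an energy here is an electronic energy at B3LYP-D3(BJ)/def2-SVP in the gas phase, and a barrier is counted from the complex of the two partners. The bond orders are of Wiberg's kind, in the IAO basis and the charges are IAO charges.

Now follow the path from the reactant end. Where does the transition state lie? The transition state lies at 23% of the stretch of the path in which the bonds change.

What do C6-C7 and S3-C2 look like there, in length and bond order? 23% into the stretch of the path in which the bonds change, the electronic energy at B3LYP-D3(BJ)/def2-SVP in the gas phase stands at 15.6 kcal/mol above the complex of the two partners; C6-C7 is 2.38 Å long (bond order 0.21), S3-C2 is 2.67 Å long (0.25).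

How high is the climb from the complex? The climb comes out as a barrier in electronic energy above the complex of the two partners at B3LYP-D3(BJ)/def2-SVP in the gas phase that comes to 15.6 kcal/mol. Beside it stands a barrier in electronic energy above the complex of the two partners at ωB97M-V/def2-TZVP//B3LYP-D3(BJ)/def2-SVP in the gas phase that comes to 17.6 kcal/mol.

How far have the bond changes come at that point? Judged by how far the bond changes have come at the transition state, 19% on average (under 40% early, over 60% late), the transition state is early; the per cent of the stretch says where it lies on the way, which is another measure. The path runs in one stage.

Keep your eye on the same two pairs of atoms, C6 with C7 and S3 with C2, and go on along the path. 76% into the stretch of the path in which the bonds change, the electronic energy at B3LYP-D3(BJ)/def2-SVP in the gas phase stands at 39.9 kcal/mol below the complex of the two partners; C6-C7 is 1.57 Å long (bond order 1.03), S3-C2 is 2.18 Å long (0.93). The point at 76% of that stretch is not the path's end: its energy stands 37.4 kcal/mol above the minimum at the product end of the path. The calculation gives a -77.3 kcal/mol reaction energy in electronic energy between the minima at the two ends of the path at B3LYP-D3(BJ)/def2-SVP in the gas phase. With the geometries unchanged, a better level, ωB97M-V/def2-TZVP, gives this step a reaction energy of -86.1 kcal/mol.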